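What sits on the reacting atoms as drawn? In `[CH:8]#[N+:1][NH-:5]` there is hydrogen alone: the chain C8, N1, N5 has one hydrogen on C8, one on N5 and none on N1. In `[CH2:9]=[CH:3]OC(=O)OC` C3 bears one hydrogen and the oxygen of a methyl carbonate group, and its neighbour C9 is a methylene end.

The step as drawn is `[CH:8]#[N+:1][NH-:5].COC(=O)O[CH:3]=[CH2:9]>>COC(=O)O[C@@H:3]1[CH:8]=[N:1][NH:5][CH2:9]1`.

The step drawn here, read from left to right, is a 1,3-dipolar cycloaddition of a nitrile imine to an alkene.

What are the two molecules? The nitrile imine has a triple bond from C8 to N1 and a single bond from N1 to N5, with a formal positive charge on N1 and a formal negative charge on N5. The alkene is methyl vinyl carbonate, with a double bond between C3 and C9. Its carbonate group is attached to C3 through an oxygen and takes part in no bond change.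

Which new bonds appear? Two bonds form. C8 joins C3 in the new bond C8-C3, and N5 joins C9 in the new bond N5-C9. The carbon end of the chain thus goes to the oxygen-bearing alkene carbon, and the nitrogen end goes to the methylene end. At the saddle point the reacting atoms form a ring of five atoms.

What becomes of the old bonds? C3-C9 drops to a single bond. C8-N1, triple in the reactant, is drawn double in the product. The formal charges on N1 and N5 are gone from the drawing.

What is new in `COC(=O)O[C@@H:3]1[CH:8]=[N:1][NH:5][CH2:9]1`? It holds a five-membered ring of three carbons and two nitrogens. C3 is now a stereocentre holding the carbonate oxygen and one hydrogen, C9 is a ring methylene, and N5 keeps its hydrogen.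

The geometries come from B3LYP-D3(BJ)/def2-SVP; the barriers, electronic energies in the gas phase, count from the separated molecules. Between M06-2X/def2-TZVP and ωB97M-V/def2-TZVP this step's barrier moves by -0.5 kcal/mol: from 10.5 kcal/mol to 10.0 kcal/mol. The 173 steps of its class computed alike show -1.2 kcal/mol in the median for that change, eight of ten between -1.7 kcal/mol and -0.7 kcal/mol: this step lies over the upper end of that span. For a next step of this class computed alike: add the class's median to the barrier at M06-2X/def2-TZVP and allow for 0.5 kcal/mol: so near the sum came to the barrier at ωB97M-V/def2-TZVP in eight of ten or more of these steps. On this step itself 10.5 kcal/mol with the median added gives 9.3 kcal/mol, 0.7 kcal/mol from the 10.0 kcal/mol at ωB97M-V/def2-TZVP: outside that allowance.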